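`C[CH:8]=[C:7]=O.Fc1ccc([CH:4]=[O:9])cc1>>C[C@@H:8]1[C:7](=O)[O:9][C@H:4]1c1ccc(F)cc1`

`O=[C:7]=[CH:8]Br.Fc1ccc([CH:4]=[O:9])cc1>>O=[C:7]1[C@H:8](Br)[C@@H:4](c2ccc(F)cc2)[O:9]1`

As drawn, from left to right, either reaction is a [2+2] cycloaddition of a ketene with a carbonyl compound to a beta-lactone.

Both reactions start from the same aldehyde, a benzaldehyde with a fluorine atom para to the formyl group, whose carbon C4 is doubly bonded to O9. The other molecule is in each case a ketene: C7 is doubly bonded to its own oxygen and to C8, and C8 carries one hydrogen and one substituent. In both the methyl member and the bromo member, two bonds form, C8-C4 and C7-O9. C8-C7 drops to a single bond, and C4-O9 drops to a single bond. The one group that is changed is the substituent on C8: a methyl group in the methyl member, a bromine atom in the bromo member. It stands directly on an atom that gains a bond. The fluorinated ring stays attached to C4 and takes part in no bond change. Each product is a beta-lactone with a four-membered ring. That ring runs C7, C8, C4, O9 and back to C7, and C7 keeps its oxygen as an exocyclic carbonyl group. C8 still carries its hydrogen and its substituent.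

For either member a barrier is the height above the separated molecules; both kinds of energy rest on the geometries computed at B3LYP-D3(BJ)/def2-SVP, and the harmonic frequencies are computed there too; at 1.0 kcal/mol or less a gap counts as too close to call; the barriers are given at B3LYP-D3(BJ)/def2-SVP, in the gas phase, all of them; the free energies are for 298.15 K, each molecule taken as an ideal gas at 1 atm; at the saddle point the two molecules move as one: of two molecules' translation and rotation only one molecule's is left, and the free energy counts that loss where the electronic energy does not. In electronic energy the calculation gives 15.4 kcal/mol for the methyl member and 10.5 kcal/mol for the bromo member; the gap is 4.9 kcal/mol, and the lower barrier is the bromo member's. For the methyl member the barrier in free energy is 29.1 kcal/mol, for the bromo member it is 24.5 kcal/mol, a gap of 4.6 kcal/mol with the bromo member as the lower. Going from electronic energy to free energy, the barrier of the methyl member moves by +13.7 kcal/mol, that of the bromo member by +14.0 kcal/mol; with its sign, as the bromo member's barrier less the methyl member's, the gap reads -4.9 kcal/mol and then -4.6 kcal/mol: a move of 0.3 kcal/mol. Across 461 counted pairs of 357 reactions in this class, barriers move by 14.1 kcal/mol in the median, gaps by 0.3 kcal/mol, each taken without its sign; in eight of ten pairs the gap moves by 0.8 kcal/mol at most; where the gap is called in electronic energy, in 338 pairs, the order holds in free energy in 325, turns in none and is too close to call in 13; the count takes in this pair too. Should a further pair of this class come up, carry the gap over from electronic energy to free energy unchanged and allow 0.8 kcal/mol, which covers eight cases of ten; against a gap's 0.3 kcal/mol, a barrier's own median move is 14.1 kcal/mol: twice as much or more; none of these numbers says how accurate the harmonic treatment is. Worked on this pair: a move of 0.3 kcal/mol, within the allowance of 0.8 kcal/mol; the order of the two holds, with the bromo member the lower in electronic energy as in free energy.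

How often such an estimate holds was counted on some computed cases of the class; for further cases it may hold less often.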